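The reaction as drawn is `O=[C:2]1[CH:8]=[CH:9][C@@:7]1(F)C(F)(F)F>>O=[C:2]=[CH:8]/[CH:9]=[C:7](/F)C(F)(F)F`, and the groups on the reacting atoms can be read straight off it. C7 carries a fluorine atom and a trifluoromethyl group and has no hydrogen. That makes four fluorine atoms in the molecule: one bonded directly to C7, three on the carbon of the trifluoromethyl group. Next to C7 on one side stands the carbonyl carbon C2, whose one group outside the ring is the ketone oxygen. On the other side stands C9, and C9 and its neighbour C8 carry one hydrogen each and no other group. As drawn, from left to right, this step is an electrocyclic ring opening of a cyclobutenone to a vinylketene.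

The ring of the reactant is four-membered and all carbon, and it holds one ketone and one alkene. Going round it, C2 is joined to C8, C8 is double-bonded to C9, C9 is joined to C7, and C7 is joined back to C2. C7 is a stereocentre, bonded to C2, C9, the fluorine atom and the trifluoromethyl group. One bond breaks and none forms between atoms that were apart: C2-C7 breaks, and the ring opens there. C2-C8 rises to a double bond, C9-C7 rises to a double bond, and C8-C9 drops to a single bond. No hydrogen and no fluorine changes its carbon. The product `O=[C:2]=[CH:8]/[CH:9]=[C:7](/F)C(F)(F)F` is an open chain. C2 now bears two double bonds, one to the oxygen and one to C8, and C7 bears its fluorine atom and trifluoromethyl group on a new double bond to C9. The stereocentre at C7 is gone.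

Both barriers are electronic energies in the gas phase, counted from the reactant at its lowest located minimum, on geometries from B3LYP-D3(BJ)/def2-SVP. From B3LYP/def2-SVP to B3LYP-D3(BJ)/def2-SVP this step's barrier goes from 23.0 kcal/mol to 22.6 kcal/mol: by -0.4 kcal/mol. In its class, 578 steps computed alike, the same change comes to -0.5 kcal/mol in the median and to between -1.3 kcal/mol and +0.1 kcal/mol in eight of ten: this step lies inside that span. Between B3LYP/def2-SVP and B3LYP-D3(BJ)/def2-SVP the class's median move is small, -0.5 kcal/mol: on a next step of this class computed alike it is the allowance that counts: 0.8 kcal/mol around the barrier at B3LYP/def2-SVP with the median added, as in eight of ten or more of these steps. On this step itself 23.0 kcal/mol with the median added gives 22.5 kcal/mol, 0.1 kcal/mol from the 22.6 kcal/mol at B3LYP-D3(BJ)/def2-SVP: within that allowance.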